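What barrier does the step `Fc1cccc([CH2:6][OH:9])c1.COC[N:4]=[CH2:3]>>Fc1cccc([CH:6]=[O:9])c1.COC[NH:4][CH3:3]` have, and what does its transition state look like?

The forecaster pictured a single concerted event with no metal involved. It reasoned that H9 would move from O9 to N4 as a proton and that H6 would move from C6 to C3 as a hydride. As drawn, from left to right, this step is an uncatalysed transfer of two hydrogens from an alcohol to an imine. Partner A is `[OH:9][CH2:6]c1cccc(F)c1`, which bears H9, H6, C6 and O9, and partner B is `[CH2:3]=[N:4]COC`, which bears C3 and N4. In the drawn structures, C6 carries the ring with its fluorine meta to C6, and N4 carries the methoxymethyl group. The bonds H6-C3 and H9-N4 form, H6-C6 and O9-H9 break, C6-O9 rises to a double bond and C3-N4 drops to a single bond.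

The forecaster reasoned that an uncatalysed step would pay for its barrier by stretching two strong bonds while two new ones were still being built. It judged that the substituents would change this only slightly. The ring on C6 should help the positive character developing there as the hydride departs, and the fluorine should slightly counteract that help. The forecaster thought that the oxygen of the methoxymethyl group would make N4 a weaker proton acceptor and C3 a better hydride acceptor, and that the two effects would roughly cancel. The forecaster expected the overall energy change to be close to neutral or mildly downhill. It reasoned that conjugation of the new carbonyl with the ring should offset the cost of removing the two hydrogens. The forecaster argued that such a transfer should have a central transition state. It judged that the proton transfer would run ahead of the hydride transfer, so that H9-N4 would be fairly short and H6-C3 would be longer at that point.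

In the calculation the saddle point has H9-N4 measuring 1.18 Å at the transition state. The forecast of 1.25 Å for H9-N4 came out 0.07 Å too long, which counts as a hit. The optimised structure also has H6-C3 measuring 1.50 Å. The forecast of 1.45 Å for H6-C3 came out 0.05 Å too short, which counts as a hit. The path finishes with H9-N4 measuring 1.02 Å at the product end of the path and H6-C3 measuring 1.11 Å. The two breaking bonds open the path with O9-H9 measuring 0.98 Å at the reactant end of the path and H6-C6 measuring 1.11 Å. The saddle point then has O9-H9 measuring 1.30 Å at the transition state and H6-C6 measuring 1.28 Å.

The charges are IAO charges and the bond orders are of Wiberg's kind, in the IAO basis, at B3LYP-D3(BJ)/def2-SVP. How far has each bond come? The forming pair shows H9-N4 with a bond order of 0.54 at the transition state and H6-C3 with a bond order of 0.35. The breaking pair shows O9-H9 with a bond order of 0.35 and H6-C6 with a bond order of 0.57. The heavy-atom bonds of the reacting centre show C6-O9 with a bond order of 1.27 and C3-N4 with a bond order of 1.43. As for progress, H9-N4 stands at 57% of its change in bond order, and O9-H9 stands at 57% of its change in bond order. For the remaining pair, H6-C3 stands at 37% of its change in bond order, and H6-C6 stands at 39% of its change in bond order. On average the four forming and breaking bonds stand at 47% of their change in bond order. The same structure has a synchronicity of 0.86 at the transition state. Along the path the bonds change in one stage. Concerning the place of the saddle on the path, the blind forecast that the transition state would be central holds: the saddle point is central.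

The frontier orbitals of the partners come next. Partner A has the HOMO of partner A at -6.8 eV at B3LYP-D3(BJ)/def2-SVP and the LUMO of partner A at -0.6 eV at B3LYP-D3(BJ)/def2-SVP. Partner B has the HOMO of partner B at -7.0 eV at B3LYP-D3(BJ)/def2-SVP and the LUMO of partner B at -0.2 eV at B3LYP-D3(BJ)/def2-SVP. Across the pair the computed values give a gap of 6.6 eV from the HOMO of partner A to the LUMO of partner B at B3LYP-D3(BJ)/def2-SVP and a gap of 6.4 eV from the HOMO of partner B to the LUMO of partner A at B3LYP-D3(BJ)/def2-SVP.

Now the energies, where the level is ωB97M-V/def2-TZVP//B3LYP-D3(BJ)/def2-SVP in the gas phase, the energies are given in electronic energy and a barrier is counted from the complex of the two partners, unless something else is named. The step as a whole comes with a reaction energy of -9.5 kcal/mol between the minima at the two ends of the path, in electronic energy at ωB97M-V/def2-TZVP//B3LYP-D3(BJ)/def2-SVP in the gas phase. The work of reaching the saddle point divides into distortion and interaction. The 52.9 kcal/mol of electronic energy to distort partner A, the 8.6 kcal/mol of electronic energy to distort partner B and the electronic interaction energy of -47.8 kcal/mol between them add up to the barrier of 13.7 kcal/mol in electronic energy above the separated molecules at B3LYP-D3(BJ)/def2-SVP in the gas phase. The step itself has a 35.5 kcal/mol barrier above the complex of the two partners, in electronic energy at ωB97M-V/def2-TZVP//B3LYP-D3(BJ)/def2-SVP in the gas phase. The blind forecast of 32.0 kcal/mol for the barrier in electronic energy above the complex of the two partners at ωB97M-V/def2-TZVP//B3LYP-D3(BJ)/def2-SVP in the gas phase came out 3.5 kcal/mol too low.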